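Look at the two molecules with me, with nothing but the drawings at hand. The forecaster thought at once of a ring closure in which both new bonds would be made in one event. You can read the rest of the setting off the structures: partner A is `[CH:7]#[N+:8][NH-:4]`, which bears N4, C7 and N8, and partner B is `C[C:3]#[C:9]C#N`, which bears C3 and C9. C7-C3 forms and N4-C9 forms, and the reacting atoms make a ring of five atoms at the transition state. C9 carries the cyano group and C3 carries the methyl group.

How did the reasoning go on from there? The forecaster reasoned that C7 would be the nucleophilic end of partner A. It reasoned that the cyano group on C9 should make C3 the electrophilic carbon of the triple bond. The forecaster concluded that C7 and C3 should pair well, and that their distance at the transition state would be the shorter of the two. The contact of N4 with C9 was expected to be the longer one. On the barrier, the forecaster argued that both partners should be reactive. It thought that counting from the complex would leave the bending of the two partners as the main cost. The forecaster judged that the making of the ring should release a great deal of energy, and that the transition state would therefore come early.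

Now to the calculation, and you may start with the geometry of the saddle point. What is the carbon-carbon distance there? The optimised structure has C7-C3 at 2.25 Å at the transition state. The forecast of 2.15 Å for C7-C3 was 0.10 Å too short, which counts as a hit. And the nitrogen end? Here the same structure shows N4-C9 at 2.50 Å. On this second distance, the forecast of 2.45 Å for N4-C9 was 0.05 Å too short, which counts as a hit.

Lengths alone do not tell you how far a bond has come, so you need a second measure, and a word on its meaning: by bond order is meant the Wiberg bond order in the IAO basis, by charge the IAO charge, at B3LYP-D3(BJ)/def2-SVP. By that measure, C7-C3 has made 20% of its change in bond order at the transition state, and N4-C9 has made 13% of its change in bond order. The average is given as well: on average the two forming bonds stand at 17% of their change in bond order. Where does that place the saddle point along the path? The blind forecast that the transition state would be early holds: this is an early transition state.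

What do the two partners pay to reach this geometry, and how high is the climb? Before any energy, fix the convention: energies are given in free energy (low modes after Grimme, 1 M) at ωB97M-V/def2-TZVP//B3LYP-D3(BJ)/def2-SVP in the gas phase, unless something else is named, and a barrier is counted from the complex of the two partners. The bending of the two molecules is priced separately, and the electronic distortion energy of partner B at B3LYP-D3(BJ)/def2-SVP in the gas phase, 7.9 kcal/mol, is smaller than that of partner A, 9.3 kcal/mol. Set against this stands an electronic interaction energy of -11.2 kcal/mol between the two distorted partners at the transition state at B3LYP-D3(BJ)/def2-SVP in the gas phase. At the far end of the path you find a reaction energy of -95.6 kcal/mol in free energy (low modes after Grimme, 1 M) between the minima at the two ends of the path at ωB97M-V/def2-TZVP//B3LYP-D3(BJ)/def2-SVP in the gas phase. That leaves the climb itself, for which the computed result is a barrier of 15.1 kcal/mol in free energy (low modes after Grimme, 1 M) above the complex of the two partners at ωB97M-V/def2-TZVP//B3LYP-D3(BJ)/def2-SVP in the gas phase. As to that height, the blind forecast of 16.0 kcal/mol for the barrier in free energy (low modes after Grimme, 1 M) above the complex of the two partners at ωB97M-V/def2-TZVP//B3LYP-D3(BJ)/def2-SVP in the gas phase was 0.9 kcal/mol too high, which counts as a hit.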